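What can be read off the structures before any energy is asked for? In `[O:5]=[CH2:4]` the carbon C4 carries two hydrogens and a double bond to O5, and nothing else. In `N[C:6](=O)[OH:1]` the carbon C6 holds three groups: an amino group, a doubly bonded oxygen, and the hydroxyl oxygen O1. The product `N[C:6](=O)[O:5][CH2:4][OH:1]` has the methylene carbon C4 standing between O5 and O1, and the hydrogen still sits on O1.

Which bonds have to change for that? C4-O1 forms and C6-O5 forms, while C6-O1 breaks. The double bond C4-O5 drops to a single bond. The hydroxyl group thus leaves C6 and goes to C4, and O5 takes its place on C6. At the saddle point the reacting atoms C4, O5, C6 and O1 form a ring of four atoms.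

How high is such a saddle point, and how firmly does the answer depend on the level that is asked? An energy needs its convention to be readable: the level is B3LYP-D3(BJ)/def2-SVP in the gas phase and the energies are given in electronic energy, unless something else is named; a barrier is counted from the separated molecules. The geometries of the saddle point and of the minima on both sides were optimised at that level, and for them the calculation gives a barrier in electronic energy above the separated molecules at B3LYP-D3(BJ)/def2-SVP in the gas phase that comes to 43.2 kcal/mol.

What does the neighbouring level say on the same structures? The calculation gives a barrier in electronic energy above the separated molecules at B3LYP/def2-SVP//B3LYP-D3(BJ)/def2-SVP in the gas phase that comes to 46.5 kcal/mol. Set against the geometry's own level, in electronic energy in the gas phase, the change from B3LYP-D3(BJ)/def2-SVP to B3LYP/def2-SVP//B3LYP-D3(BJ)/def2-SVP raises the barrier, counted from the separated molecules, by 3.4 kcal/mol.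

What happens when the name of the level changes in both of its parts? Here the calculation gives a barrier in electronic energy above the separated molecules at M06-2X/def2-TZVP//B3LYP-D3(BJ)/def2-SVP in the gas phase that comes to 47.2 kcal/mol. As for the difference, in electronic energy in the gas phase, the change from B3LYP-D3(BJ)/def2-SVP to M06-2X/def2-TZVP//B3LYP-D3(BJ)/def2-SVP raises the barrier, counted from the separated molecules, by 4.0 kcal/mol.

One level remains to be asked. For it the calculation gives a barrier in electronic energy above the separated molecules at ωB97M-V/def2-TZVP//B3LYP-D3(BJ)/def2-SVP in the gas phase that comes to 45.5 kcal/mol. Against the starting value, in electronic energy in the gas phase, the change from B3LYP-D3(BJ)/def2-SVP to ωB97M-V/def2-TZVP//B3LYP-D3(BJ)/def2-SVP raises the barrier, counted from the separated molecules, by 2.4 kcal/mol.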